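`C[N+:4](C)([O-:8])[CH2:3]/[CH:2]=[CH:7]/c1cccc(Cl)c1`

Which bonds change in this step, and where does its barrier stand among the steps of its class? N4 of the reactant carries two methyl groups, O8 and the methylene carbon C3; N4 bears the formal positive charge and O8 the formal negative charge. C3 is bonded to C2, C2 is double-bonded to C7, and C7 carries a hydrogen and a phenyl ring with chlorine in the meta position. The reaction as drawn is `C[N+:4](C)([O-:8])[CH2:3]/[CH:2]=[CH:7]/c1cccc(Cl)c1>>C[N:4](C)[O:8][C@H:7](c1cccc(Cl)c1)[CH:2]=[CH2:3]`. As drawn, from left to right, this step is a [2,3]-Meisenheimer rearrangement of an allylic amine oxide. C7-O8 forms and C3-N4 breaks. C7-C2 drops to a single bond and C2-C3 rises to a double bond. In the product, C7 is a stereocentre that bears O8, the aryl ring, a hydrogen and a vinyl group made of C2 and C3; C3 is now a terminal methylene, and N4 and O8 carry no formal charge. Geometries from B3LYP-D3(BJ)/def2-SVP; on them electronic energies in the gas phase, barriers from the reactant at its lowest located minimum. From M06-2X/def2-TZVP to ωB97M-V/def2-TZVP this step's barrier goes from 22.1 kcal/mol to 20.3 kcal/mol: by -1.8 kcal/mol. That move has a median of -1.5 kcal/mol in its class (33 steps computed alike) and runs from -1.9 kcal/mol to +0.2 kcal/mol in eight of ten: this step lies inside that span. A median move of -1.5 kcal/mol is less than the scatter around it: the allowance counts for more than the median; the barrier at ωB97M-V/def2-TZVP of a next step computed alike is estimated by its barrier at M06-2X/def2-TZVP with the class's median added, give or take 1.7 kcal/mol: of the steps counted, eight of ten or more bear that out. Taken as it is, this step's barrier at M06-2X/def2-TZVP misses the one at ωB97M-V/def2-TZVP by 1.8 kcal/mol; the sum with the median, 20.6 kcal/mol, is 0.3 kcal/mol off, within the allowance. This step belongs to the 33 steps counted.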